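`C[C@H:4]1[CH:6]=[C:3](c2ccc(F)cc2)[CH2:8][C:2]1=[O:7]`

How high is the barrier in this step, and in what order do its bonds go?

Let us take it slowly and begin with the drawing. C2 is the carbonyl carbon, double bonded to O7, and it sits in a five-membered ring between C4 and C8. C4 carries a methyl group and a hydrogen. C8 is a plain methylene carbon. C3, next to C8, carries the fluorophenyl ring and is double bonded to C6, and C6 closes the ring by its bond to C4.

Here is the reaction as drawn: `C[C@H:4]1[CH:6]=[C:3](c2ccc(F)cc2)[CH2:8][C:2]1=[O:7]>>C/[CH:4]=[CH:6]\[C:3](c1ccc(F)cc1)=[CH2:8].[C-:2]#[O+:7]`

The step drawn here, read from left to right, is a cheletropic loss of carbon monoxide from a cyclic ketone to a diene.

Now read the right side against the left. C4 and C6 share a double bond there, C3 and C8 share another, and C2 and O7 stand alone as carbon monoxide. So C4-C2 and C8-C2 break. C4-C6 rises to a double bond, C3-C8 rises to a double bond, and C6-C3 drops to a single bond.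

What might one guess from the structures alone? One would expect the two bonds at C2 to break unequally. The forecaster reasoned that the methyl group on C4 would make C4-C2 the weaker bond. It reasoned that stretching C4-C2 would open an allylic unit ending at C3, where the fluorophenyl ring should support the partial rupture. Stretching C8-C2 would place that ring at the centre of the unit, where it should help less. C4-C2 was therefore expected to stretch ahead of C8-C2. The path should then run in two stages through a single saddle, with the second bond going mainly behind that saddle. The transition state should lie central in overall progress. The forecaster judged that the barrier would come from the cost of parting one molecule into two fragments, before the new pi bonds and the carbon monoxide triple bond would pay it back.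

Now we walk along the path from the reactant end. For the energies ahead, barriers are counted from the minimum at the reactant end of the path; unless something else is named they are given in electronic energy, in the gas phase, at B3LYP-D3(BJ)/def2-SVP. For the bonds, the bond orders are of Wiberg's kind, in the IAO basis.

The thing to watch is the pair of bonds at the carbonyl carbon. At 24% of the stretch of the path in which the bonds change the electronic energy at B3LYP-D3(BJ)/def2-SVP in the gas phase is 39.6 kcal/mol above the minimum at the reactant end of the path, with C4-C2 at 1.82 Å (bond order 0.76), C8-C2 at 1.83 Å (0.77).

Where does the transition state lie? The transition state lies at 54% of the stretch of the path in which the bonds change. What do the two bonds look like at that saddle point? At 54% of the stretch of the path in which the bonds change the electronic energy at B3LYP-D3(BJ)/def2-SVP in the gas phase is 58.1 kcal/mol above the minimum at the reactant end of the path, with C4-C2 at 2.13 Å (bond order 0.38), C8-C2 at 2.16 Å (0.39).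

Then the height of the saddle. The calculation assigns the step a barrier in electronic energy above the minimum at the reactant end of the path at B3LYP-D3(BJ)/def2-SVP in the gas phase that comes to 58.1 kcal/mol, and beside it stands a barrier in electronic energy above the minimum at the reactant end of the path at ωB97M-V/def2-TZVP//B3LYP-D3(BJ)/def2-SVP in the gas phase that comes to 60.4 kcal/mol. The blind forecast of 46.0 kcal/mol for the barrier in electronic energy above the minimum at the reactant end of the path at B3LYP-D3(BJ)/def2-SVP in the gas phase was 12.1 kcal/mol too low.

As for the place of the saddle, the blind forecast that the transition state would be central holds: judged by how far the bond changes have come, the transition state is central.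

Now your second question: do the two bonds go one after the other? C8-C2 reaches half of its change at 47% of the stretch of the path in which the bonds change, and C4-C2 reaches half of its change at 48% of that stretch. C8-C2 and C4-C2 are about equally far along at the transition state. The blind forecast that C4-C2 would change before C8-C2 along the path does not hold: along the path C8-C2 and C4-C2 change together.

What about the shape of the whole path? The forecast that the path would run in two stages does not hold: the path runs in one stage.

The next place to look is the far side of the saddle, at the same pair of bonds. At 99% of the stretch of the path in which the bonds change the electronic energy at B3LYP-D3(BJ)/def2-SVP in the gas phase is 41.3 kcal/mol above the minimum at the reactant end of the path, with C4-C2 at 2.61 Å (bond order 0.05), C8-C2 at 2.65 Å (0.06).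

The point at 99% of that stretch is not the path's end: its energy stands 11.4 kcal/mol above the minimum at the product end of the path. The step as a whole carries a reaction energy in electronic energy between the minima at the two ends of the path at B3LYP-D3(BJ)/def2-SVP in the gas phase that comes to 29.9 kcal/mol. This step's reaction energy is better taken from ωB97M-V/def2-TZVP, which on the same geometries gives +25.2 kcal/mol.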